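Start with the groups on the reacting atoms in the drawing, `C[CH:1](C)[S:7][S@@:2](c1ccncc1)=[O:6]>>C[C:1](C)=[S:7].c1cc([S:2][OH:6])ccn1`. The step drawn here, read from left to right, is a syn elimination of a thiosulfinate over five centres, giving a thiocarbonyl compound and a sulfenic acid. What does C1 carry in the reactant? It carries two methyl groups, the hydrogen H1 and the sulfur S7, which gives an isopropyl group on sulfur. And what lies beyond S7? S7 is joined to a second sulfur, S2, and the drawing gives S2 a defined configuration. S2 bears the oxygen O6 through a double bond, and it also bears a pyridine ring, attached at the ring carbon opposite the nitrogen. Which bonds have to change? The H1-C1 bond breaks and the H1-O6 bond forms. The S7-S2 bond breaks as well, and that cut gives two separate molecules. What is new in them? In one, C1-S7 rises to a double bond, and C1 bears that double bond and its two methyl groups. In the other, S2 bears the ring and a single bond to O6, and O6 now bears the former H1. B3LYP-D3(BJ)/def2-SVP, gas phase, for energies, geometries and harmonic frequencies alike; in this class one molecule passes through the saddle point, and both barriers count from the reactant at its lowest located minimum. Zero-point energy is what a molecule's vibrations keep at absolute zero; a barrier takes in its change from starting point to saddle point. A barrier of 12.8 kcal/mol with zero-point energy stands beside this step's electronic barrier of 16.6 kcal/mol: the correction is -3.8 kcal/mol. Among 96 steps of this class the correction runs from -3.9 kcal/mol to -3.3 kcal/mol in four cases of five, with -3.5 kcal/mol as its median; the step told here lies inside that range. With only the electronic barrier of a further step in hand: take off 3.5 kcal/mol, keep 0.4 kcal/mol as margin; at least four of five counted steps lay inside. What the median correction gives here, 13.1 kcal/mol, misses the computed 12.8 kcal/mol by 0.3 kcal/mol: inside the margin. A basis as small as def2-SVP describes oxidised sulfur poorly. On the same geometries the more reliable ωB97M-V/def2-TZVP gives this step an electronic barrier of 29.3 kcal/mol.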